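Let us start with what the drawing shows. The reactant `[H]/[N:3]=[C:1]1/[CH:2]=[C:9](N)N[C:8]1=C` is a five-membered ring. C1 carries the exocyclic imine nitrogen N3, which bears a hydrogen. C2 is a ring carbon with one hydrogen, drawn with a double bond to C9. C9 carries an amino group and is bonded to the ring nitrogen. That same nitrogen is bonded to C8, and C8 carries an exocyclic methylene group and is bonded to C1.

Now the product, `C=[C:8]1N[C:9]1(N)[CH:2]=[C:1]=[NH:3]`. Here C8, the ring nitrogen and C9 make a three-membered ring, and the chain of C2, C1 and N3 hangs from C9 as a side arm. We read the changes off the two drawings. C9-C8 forms. C8-C1 breaks. C9-C2 drops to a single bond, and C1-C2 rises to a double bond. The methylene group stays on C8 and the amino group stays on C9. At the saddle point the reacting atoms form a ring of four atoms: C1, C2, C9 and C8.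

The saddle point and the minima on both sides of it come from optimisations at B3LYP-D3(BJ)/def2-SVP; every other level is a single point on those geometries. Before any energy goes on the board we fix our convention: unless something else is named, an energy here is an electronic energy at B3LYP-D3(BJ)/def2-SVP in the gas phase, and a barrier is counted from the minimum at the reactant end of the path.

What do we want to know? How high is the climb from the reactant to the top of the path? How much does that number move when the level changes? And where does the product end of the path lie?

We take the barriers first, and for this ring contraction the barrier in electronic energy above the minimum at the reactant end of the path in the gas phase, always with the saddle point and the minima on both sides as optimised at B3LYP-D3(BJ)/def2-SVP, comes to 91.7 kcal/mol at B3LYP-D3(BJ)/def2-SVP, 90.6 kcal/mol at B3LYP/def2-SVP, 92.4 kcal/mol at M06-2X/def2-TZVP and 92.5 kcal/mol at ωB97M-V/def2-TZVP.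

Next the two ends of the path. At the geometry's own level we have a reaction energy of 62.0 kcal/mol in electronic energy between the minima at the two ends of the path at B3LYP-D3(BJ)/def2-SVP in the gas phase. Taking the dispersion term away, we find a reaction energy of 60.8 kcal/mol in electronic energy between the minima at the two ends of the path at B3LYP/def2-SVP//B3LYP-D3(BJ)/def2-SVP in the gas phase. The next level on the board has a reaction energy of 55.7 kcal/mol in electronic energy between the minima at the two ends of the path at M06-2X/def2-TZVP//B3LYP-D3(BJ)/def2-SVP in the gas phase. The fourth one has a reaction energy of 57.6 kcal/mol in electronic energy between the minima at the two ends of the path at ωB97M-V/def2-TZVP//B3LYP-D3(BJ)/def2-SVP in the gas phase.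

Now the shifts of the barrier, in the same order of levels. As for the dispersion term, at B3LYP-D3(BJ)/def2-SVP, in electronic energy, the D3(BJ) dispersion term raises the barrier, counted from the minimum at the reactant end of the path, by 1.1 kcal/mol. Then, set against B3LYP-D3(BJ)/def2-SVP, M06-2X/def2-TZVP//B3LYP-D3(BJ)/def2-SVP moves the barrier, counted from the minimum at the reactant end of the path, by 0.6 kcal/mol, which counts as about the same, both in electronic energy in the gas phase. And for the remaining level, set against B3LYP-D3(BJ)/def2-SVP, ωB97M-V/def2-TZVP//B3LYP-D3(BJ)/def2-SVP moves the barrier, counted from the minimum at the reactant end of the path, by 0.7 kcal/mol, which counts as about the same, both in electronic energy in the gas phase.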